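Which groups sit on or next to the reacting atoms? The five-membered carbon ring `Cl[C:3]1=[CH:4]C[CH:2]=[CH:8]1` bears a chlorine on C3. C3 is doubly bonded to C4 and singly bonded to C8, and C8, which bears a hydrogen, is doubly bonded to C2. C4 and C2 each bear one hydrogen, and both are bonded to the ring's unlabelled methylene carbon. The partner `N#C[C:6]#[C:7]C#N` has a triple bond between C6 and C7, and each of these two atoms bears one cyano group.

As drawn, the whole reaction is `Cl[C:3]1=[CH:4]C[CH:2]=[CH:8]1.N#C[C:6]#[C:7]C#N>>N#C[C:6]1=[C:7](C#N)[C@H:2]2C[C@@H:4]1[C:3](Cl)=[CH:8]2`.

As drawn, from left to right, this step is a Diels-Alder reaction with an alkyne as the dienophile.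

Which atoms of the two molecules react? In the ring the diene runs C4, C3, C8, C2, so its two ends are C4 and C2. The chlorine therefore stands on an inner atom of the diene, directly next to the end C4, while the inner atom C8 bears hydrogen. In the partner the two alkyne carbons are C6 and C7.

Which bonds form between the molecules? There are two: C4-C6 forms and C2-C7 forms, so each end of the diene gains one alkyne carbon.

What changes inside each molecule? C3-C8 rises to a double bond. C4-C3 drops to a single bond, and so does C8-C2. C6-C7 drops to a double bond.

What shape do the reacting atoms take at the saddle point? There C2, C8, C3, C4, C6 and C7 form a ring of six atoms.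

What is new in the product `N#C[C:6]1=[C:7](C#N)[C@@H:2]2[CH:8]=[C:3](Cl)[C@H:4]1C2`? It is bicyclic, and the methylene carbon now bridges C2 and C4. The chlorine stands on the new double bond C3-C8, and the two cyano groups stand on C6 and C7.

On geometries from B3LYP-D3(BJ)/def2-SVP throughout: electronic energies in the gas phase, with barriers from the separated molecules.

This step's barrier is 7.2 kcal/mol at B3LYP-D3(BJ)/def2-SVP and 9.4 kcal/mol at B3LYP-D3(BJ)/def2-TZVP: it moves by +2.2 kcal/mol.

For that change the class's median is +2.5 kcal/mol over 78 steps computed alike; eight of ten lie between +1.6 kcal/mol and +3.1 kcal/mol; this step lies inside that span.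

What to allow for on a next step of this class computed alike: 0.9 kcal/mol around the barrier at B3LYP-D3(BJ)/def2-SVP with the class's median added, as in eight of ten or more of these steps.

On this step itself 7.2 kcal/mol with the median added gives 9.7 kcal/mol, 0.3 kcal/mol from the 9.4 kcal/mol at B3LYP-D3(BJ)/def2-TZVP: within that allowance; with nothing added the two barriers lie 2.2 kcal/mol apart; this step is one of the 78 steps counted.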